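We have three bonds to settle in `COc1cccc([C:8]#[CH:2])c1.C[BH:4]C>>COc1cccc(/[CH:8]=[CH:2]/[B:4](C)C)c1`: C2-B4 and C8-H4 are new bonds, and B4-H4 breaks. C2 is the terminal carbon of the alkyne, C8 carries the ring with its methoxy group, and B4 carries two methyl groups beside H4. C2-C8 is drawn triple on the left and double on the right. The step drawn here, read from left to right, is a hydroboration of an alkyne by a free monomeric borane, boron and hydrogen adding to one side over four centres.

Now let us ask how high the saddle point between these two ends stands. And when we say "the barrier", which number do we mean? How far does that number move as we change the kind of energy we quote?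

We begin by fixing the setting, unless another is named: electronic energy, ωB97M-V/def2-TZVP//B3LYP-D3(BJ)/def2-SVP, the gas phase, with a barrier measured from the separated molecules. For the saddle point the calculation gives a barrier of 2.4 kcal/mol in electronic energy above the separated molecules at ωB97M-V/def2-TZVP//B3LYP-D3(BJ)/def2-SVP in the gas phase.

Now we bring in the vibrations. Zero-point energy is the vibrational energy that a molecule keeps even in its lowest quantum state. With that term included, we write a barrier of 4.1 kcal/mol in electronic energy with zero-point energy above the separated molecules at ωB97M-V/def2-TZVP//B3LYP-D3(BJ)/def2-SVP in the gas phase. Next on the board comes a barrier of 3.4 kcal/mol in enthalpy above the separated molecules at ωB97M-V/def2-TZVP//B3LYP-D3(BJ)/def2-SVP in the gas phase.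

What happens on the step to free energy? Here we write a barrier of 15.9 kcal/mol in free energy (harmonic, 1 atm) above the separated molecules at ωB97M-V/def2-TZVP//B3LYP-D3(BJ)/def2-SVP in the gas phase. Now the treatment of the low modes: the board gets a barrier of 16.8 kcal/mol in free energy (low modes after Grimme, 1 atm) above the separated molecules at ωB97M-V/def2-TZVP//B3LYP-D3(BJ)/def2-SVP in the gas phase.

That leaves the standard state, and we take the same two treatments once more. With the harmonic modes, we have a barrier of 14.0 kcal/mol in free energy (harmonic, 1 M) above the separated molecules at ωB97M-V/def2-TZVP//B3LYP-D3(BJ)/def2-SVP in the gas phase. With the low modes after Grimme, we have a barrier of 14.9 kcal/mol in free energy (low modes after Grimme, 1 M) above the separated molecules at ωB97M-V/def2-TZVP//B3LYP-D3(BJ)/def2-SVP in the gas phase. As a shift, at B3LYP-D3(BJ)/def2-SVP in the gas phase, free energy (low modes after Grimme, 1 M) in place of electronic energy raises the barrier, counted from the separated molecules, by 12.5 kcal/mol.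

Where does the step lead? The step ends at a reaction energy of -50.2 kcal/mol in electronic energy between the minima at the two ends of the path at B3LYP-D3(BJ)/def2-SVP in the gas phase. The path also shows a reaction energy of -46.9 kcal/mol in electronic energy between the minima at the two ends of the path at ωB97M-V/def2-TZVP//B3LYP-D3(BJ)/def2-SVP in the gas phase.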